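A: Start from the drawing, `[H]/N=[C:9]1/C[CH:1]1[NH2:4]`. It is a ring of three carbons. C9 carries the exocyclic imine nitrogen, C1 carries the amino nitrogen N4 and the hydrogen H1, and an unlabelled methylene carbon closes the ring.

B: And the other end?

A: The product is `[H]/N=[CH:9]/C[C-:1]=[NH2+:4]`, an open chain. C1-C9 breaks, C1-H1 breaks, C9-H1 forms. C9 ends up as an imine carbon bearing hydrogen. C1 is drawn with a negative formal charge and N4 with a positive one, joined by a double bond.

B: H1 moves between two neighbouring carbons, then. What ring do the reacting atoms make at the saddle point?

A: A ring of three atoms: C1, H1 and C9.

B: What would someone expect who had only these drawings?

A: The forecaster reasoned that the amino lone pair would push into the ring bond and open it toward the imine carbon. It reasoned that the hydrogen shift would then send charge back the other way. Because these two demands oppose each other, the forecaster thought the motion could not be synchronous. It expected the ring bond to stretch while H1 still sat on its old carbon, and it expected the hydrogen to move only afterwards. From that the forecaster inferred a path in two stages through one saddle. Loss of the old bond to hydrogen should come before the new one, in the forecaster's view. The forecaster judged the product to be high in energy, so the transition state should lie late. The forecaster argued that forming a charge-separated species would cost much energy and that ring opening would give some of it back.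

B: Then walk the path. Conventions to begin with.

A: For the energies, unless something else is named, an energy here is an electronic energy at B3LYP-D3(BJ)/def2-SVP in the gas phase, and a barrier is counted from the minimum at the reactant end of the path. For the bonds, the bond orders are of Wiberg's kind, in the IAO basis.

B: Where does the top of the path lie?

A: Look at where H1 stands between its two carbons and at the ring bond: 28% into the stretch of the path in which the bonds change, the electronic energy at B3LYP-D3(BJ)/def2-SVP in the gas phase stands at 64.2 kcal/mol above the minimum at the reactant end of the path; C9-H1 is 1.22 Å long (bond order 0.59), C1-H1 is 1.57 Å long (0.25), C1-C9 is 1.49 Å long (0.86).

B: So that is the summit. How high is it at each level?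

A: The path's own summit means a 64.2 kcal/mol barrier in electronic energy above the minimum at the reactant end of the path at B3LYP-D3(BJ)/def2-SVP in the gas phase. The single-point energy on the same geometries comes out as a 68.5 kcal/mol barrier in electronic energy above the minimum at the reactant end of the path at ωB97M-V/def2-TZVP//B3LYP-D3(BJ)/def2-SVP in the gas phase.

B: And the estimate made without numbers?

A: On the height, the blind forecast of 48.0 kcal/mol for the barrier in electronic energy above the minimum at the reactant end of the path at B3LYP-D3(BJ)/def2-SVP in the gas phase was 16.2 kcal/mol too low.

B: What about the placement of the saddle point?

A: The blind forecast that the transition state would be late does not hold: judged by how far the bond changes have come, the transition state is central.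

B: Now the sequence. Which of the bonds is the one to watch beyond the summit?

A: The ring bond, and here the computed path is explicit: along the path C9-H1 changes before C1-C9. So the forecast that the ring bond would stretch before the hydrogen moved does not hold.

B: The two bonds to H1, relative to each other?

A: For that pair, the blind forecast that C1-H1 would change before C9-H1 along the path has the numbers leaning in its favour: the bond orders at the summit put C1-H1 ahead, though not by enough on every measure for a firm call.

B: Does the profile fall into separate parts?

A: Regarding its form, the forecast that the path would run in two stages does not hold: the path has a single stage.

B: Then show me the end of the stretch. What remains of the ring bond there, and where is H1?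

A: At the product side, 100% into the stretch of the path in which the bonds change, the electronic energy at B3LYP-D3(BJ)/def2-SVP in the gas phase stands at 27.6 kcal/mol above the minimum at the reactant end of the path; C9-H1 is 1.10 Å long (bond order 0.92), C1-H1 is 2.39 Å long (0.00), C1-C9 is 2.03 Å long (0.15).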